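Which bonds have to be made and broken in `CC(C)[C@@H]1[C@@H](C)[C@:8]2(C)[N:7]=[N:9][C@H:2]1[N:3]=[N:4]2>>CC(C)[C@@H]1[C@@H](C)[C:8](C)=[N:7][N:9]=[CH:2]1.[N:3]#[N:4]`, and are C8-N4 and N3-C2 the two that go?

As drawn, from left to right, this step is a retro-Diels-Alder loss of dinitrogen from the bicyclic adduct of an azine and an alkene.

Yes, C8-N4 and N3-C2 are the two bonds that break, and every bond of the products joins atoms already bonded in the reactant. Look at the reactant, `CC(C)[C@H]1[C@H:2]2[N:9]=[N:7][C@:8](C)([N:4]=[N:3]2)[C@@H]1C`. C8 and C2 are its bridgeheads, linked by three bridges of two atoms each. One bridge is N7 and N9, joined by a double bond. A second is N3 and N4, also joined by a double bond, and both breaking bonds run from a bridgehead into this bridge. The third bridge is two ring carbons with one hydrogen each: the carbon bound to C8 bears a methyl group, and the carbon bound to C2 bears an isopropyl group. C8 itself carries a methyl group and C2 a hydrogen.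

The product side has two molecules. One is dinitrogen, `[N:3]#[N:4]`, in which N4-N3 rises to a triple bond. The other, `C[C:8]1=[N:7][N:9]=[CH:2][C@H](C(C)C)[C@H]1C`, is a single ring of six atoms, four carbons and two neighbouring nitrogens. In that ring C8-N7 rises to a double bond and C2-N9 rises to a double bond, while N9-N7 drops to a single bond.

A reaction energy is the difference between the separate, relaxed molecules of the two sides; all energies are electronic energies in the gas phase; one set of geometries, optimised at B3LYP-D3(BJ)/def2-SVP, serves both levels. The reaction energy of this step is -36.4 kcal/mol at B3LYP/def2-SVP, -31.6 kcal/mol at B3LYP-D3(BJ)/def2-SVP, a shift of +4.8 kcal/mol. Within the class, over 538 counted steps, the median shift is +5.4 kcal/mol and eight of ten fall between +4.8 kcal/mol and +5.9 kcal/mol; this step is among those counted and lies at the lower end of that span. For a further step of this class, add 5.4 kcal/mol to its reaction energy at B3LYP/def2-SVP to estimate the one at B3LYP-D3(BJ)/def2-SVP, with a margin of 0.6 kcal/mol, as far as that span reaches from the median; that margin is on the change of level alone. Worked on this step, -36.4 kcal/mol plus 5.4 kcal/mol makes -31.0 kcal/mol; the calculation at B3LYP-D3(BJ)/def2-SVP has -31.6 kcal/mol; 0.6 kcal/mol apart, inside the margin.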